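`Br[c:6]1o[cH:5][cH:9][cH:1]1.N#C[C:3]#[CH:4]`

Bromine on C6, a cyano group on C3, one hydrogen each on C5 and C4: that is what the four carbons taking new bonds carry as drawn, in `Br[c:6]1o[cH:5][cH:9][cH:1]1.N#C[C:3]#[CH:4]>>N#C[C:3]1=[CH:4][C@:6]2(Br)O[C@H:5]1[CH:9]=[CH:1]2`. As drawn, from left to right, this step is a Diels-Alder reaction with an alkyne as the dienophile.

The bromofuran `Br[c:6]1o[cH:5][cH:9][cH:1]1` is a five-membered ring of four carbons and one oxygen. The ring oxygen links C6 and C5, and both of these carbons sit directly on it. C6 carries the bromine and has no hydrogen; C5 carries a hydrogen. Going round the ring from C6, next come C1 and C9, each with one hydrogen, and then C5. As drawn, C6-C1 and C9-C5 are the double bonds of the ring, and C1-C9 is the single bond joining them.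

The alkyne `N#C[C:3]#[CH:4]` has its triple bond at C3-C4. C3 carries the cyano group, and C4 is the terminal carbon with its one hydrogen.

The pairing as drawn joins C4, the hydrogen-bearing alkyne carbon, to the bromine-bearing C6, and joins C3, with its cyano group, to C5. Two bonds form: C6-C4 and C5-C3. C6-C1 drops to a single bond, and C9-C5 drops to a single bond. C1-C9 rises to a double bond, and C4-C3 drops to a double bond.

New in the product is a six-membered carbon ring, with the oxygen now a bridge between C6 and C5. These two are bridgehead carbons, C6 bearing the bromine and C5 its hydrogen, and the cyano group stays on C3.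

Barriers from the separated molecules, in electronic energy, in the gas phase, on geometries optimised at B3LYP-D3(BJ)/def2-SVP. This step's barrier is 24.3 kcal/mol at B3LYP/def2-SVP and 17.4 kcal/mol at B3LYP-D3(BJ)/def2-SVP: it moves by -6.9 kcal/mol. Of its class 78 steps are computed alike: for them that move has a median of -8.5 kcal/mol, and eight of ten lie between -9.8 kcal/mol and -7.3 kcal/mol: this step lies over the upper end of that span. What to allow for on a next step of this class computed alike: 1.3 kcal/mol around the barrier at B3LYP/def2-SVP with the class's median added, as in eight of ten or more of these steps. On this step itself 24.3 kcal/mol with the median added gives 15.8 kcal/mol, 1.6 kcal/mol from the 17.4 kcal/mol at B3LYP-D3(BJ)/def2-SVP: outside that allowance; without the median added the miss is 6.9 kcal/mol; this step is itself among the 78 steps counted.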